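Which groups sit on or next to the reacting atoms of `N#C[C:5]1=[C:7](C#N)[C@@H:6]2[CH2:1][CH2:4][C@H:2]1[CH:10]=[C:11]2c1ncco1>>N#C[c:5]1[c:7](C#N)[cH:6][c:11](-c2ncco2)[cH:10][cH:2]1.[CH2:1]=[CH2:4]`?

The step drawn here, read from left to right, is a retro-Diels-Alder loss of an alkene from a bicyclooctadiene to an arene.

The reacting atoms are C6 and C2, the two bridgeheads, each carrying one hydrogen, and C1 and C4, the two methylene carbons of the saturated bridge. The groups stand on the atoms next to them. C7, bonded to C6, and C5, bonded to C2, each bear a cyano group, and these two carbons share a double bond. C11, bonded to C6, bears an oxazole ring, attached through the ring carbon between nitrogen and oxygen. C10, bonded to C2, bears a hydrogen.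

What are the molecules on the two sides? On the left stands one bicyclic molecule, in which three two-carbon bridges span C6 and C2: the alkene with the two cyano groups, the alkene with the oxazole ring, and the saturated bridge. Any two of these bridges make up a six-membered ring with the bridgeheads. On the right stand two molecules: the arene, a six-membered carbon ring with three substituents, and ethene, made up of C1 and C4.

Which bonds are gone, and which are new? C6-C1 breaks and C2-C4 breaks, and no bond joins two atoms that were apart on the left. C1-C4 rises to a double bond. In the arene ring, C6-C7, C6-C11, C5-C2 and C2-C10 gain double-bond character, and C7-C5 and C10-C11 lose double-bond character.

A single level serves throughout, B3LYP-D3(BJ)/def2-SVP in the gas phase, for geometries and harmonic frequencies too; in this class one molecule becomes two; both reaction energies are taken between the separate, relaxed molecules of the two sides, the reactant side's energy being taken off the product side's. In electronic energy the reaction energy is 5.1 kcal/mol, with zero-point energy 0.2 kcal/mol: this step's correction comes to -4.9 kcal/mol. The correction is a change in zero-point energy, the energy that every vibration keeps even at absolute zero: one molecule ends as two, so some vibrations have turned into free motion, and the product side holds less zero-point energy.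

Across all classes, over 8,144 computed steps in which one molecule becomes two (none larger than 24 non-hydrogen atoms), the median correction is -3.8 kcal/mol, four in five from -5.0 kcal/mol to -2.4 kcal/mol; for a step whose class is not counted, that gives: electronic reaction energy less 3.8 kcal/mol, margin 1.4 kcal/mol.

For the 149 steps counted in this class alone the correction has a median of -4.4 kcal/mol and spans -4.9 kcal/mol to -3.6 kcal/mol in four cases of five; this step's own correction lies at the lower end of that range. The finer rule puts the reaction energy with zero-point energy of a further step of the class at its electronic reaction energy less 4.4 kcal/mol, margin 0.8 kcal/mol, as far as that range reaches from the median; the two margins come from how far the corrections scatter; the error of the level itself is in neither.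

Worked on this step, the rule by the count of molecules gives 1.3 kcal/mol; computed: 0.2 kcal/mol; 1.1 kcal/mol apart, inside the count's margin of 1.4 kcal/mol. Worked with the class's median, 5.1 kcal/mol less 4.4 kcal/mol comes to 0.7 kcal/mol, 0.5 kcal/mol from the computed 0.2 kcal/mol, inside the class's margin of 0.8 kcal/mol; on this step the class's rule is the closer of the two.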